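`O=[C:2]=[CH:1]Br.COc1ccccc1[CH:5]=[O:6]`

As drawn, C1 of `O=[C:2]=[CH:1]Br` carries a bromine atom and a hydrogen atom and is doubly bonded to C2, and C2 is doubly bonded in turn to a terminal oxygen atom; this molecule is bromoketene. The other molecule, `COc1ccccc1[CH:5]=[O:6]`, is a benzaldehyde: C5 is the aldehyde carbon, it carries a hydrogen atom and the benzene ring, and O6 is its doubly bonded oxygen. A methoxy group stands on the ring carbon adjacent to the ring carbon that holds C5. With the labels in place, the whole change is written `O=[C:2]=[CH:1]Br.COc1ccccc1[CH:5]=[O:6]>>COc1ccccc1[C@H:5]1[C@@H:1](Br)[C:2](=O)[O:6]1`. Neither molecule sheds an atom: everything in the two starting structures reappears in one product.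

Two bonds form in this step. C1-C5 joins the bromine-bearing carbon to the aldehyde carbon, and C2-O6 joins the carbon of the bromoketene that holds the terminal oxygen to the aldehyde oxygen. C1-C2 drops to a single bond, and C5-O6 drops to a single bond.

The product, `COc1ccccc1[C@@H:5]1[O:6][C:2](=O)[C@@H:1]1Br`, contains a four-membered ring of three carbon atoms and one oxygen atom. Around that ring the atoms run O6, C2, C1, C5 and back to O6. C2 retains its terminal oxygen, now as the carbonyl group of a cyclic ester whose ring oxygen is O6. C1 retains the bromine and hydrogen atoms, and C5 retains its hydrogen atom and the benzene ring, so the bromine atom and the aryl group stand on neighbouring ring carbons. The methoxy group stays where it was on the benzene ring, adjacent to the ring carbon bonded to C5. Both C1 and C5 are stereocentres in the product as drawn.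

This reaction's class has a card, which rests on 40 reactions of our own computing; each is, as drawn, a [2+2] cycloaddition of a ketene with a carbonyl compound to a beta-lactone, and has a path that joins its two ends; all of them pair a monosubstituted ketene with an aromatic aldehyde; the card was counted without this reaction, of which the same holds. Energies are electronic energies at ωB97M-V/def2-TZVP//B3LYP-D3(BJ)/def2-SVP in the gas phase; a barrier counts from the separated molecules. The card's median barrier, 19.0 kcal/mol, serves as the estimate for this reaction; eight of ten of the card's barriers lie between 12.4 kcal/mol and 24.0 kcal/mol. The card's test on itself: each member is left out in turn and given the median of the others; the mean absolute error is 3.7 kcal/mol, and 30% of the estimates lie within two kcal/mol. This reaction's calculated barrier is 17.9 kcal/mol. This barrier lies inside the span in which eight of ten of the card's barriers lie. The estimate came out 1.1 kcal/mol too high, a miss smaller than the card's mean error of 3.7 kcal/mol. At the saddle point, C1-C5 measures 2.45 Å to 2.60 Å in eight of ten of the card's reactions; the estimate, their median, is 2.54 Å, the calculated length 2.51 Å, 0.03 Å apart; C2-O6 measures 1.62 Å to 1.78 Å in eight of ten of the card's reactions; the estimate, their median, is 1.70 Å, the calculated length 1.66 Å, 0.04 Å apart. Of the two forming bonds, estimate and calculation have the same one as the longer: C1-C5. Judged by how far the bond changes have come, the transition state is early.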